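In the step drawn as `CC(=O)OC[C:8]1=[C:9](C(F)(F)F)[N:6](C)[C:1](=[O:3])[C:4]1=O>>CC(=O)OC[C:8](/[C:9](C(F)(F)F)=[N:6]/C)=[C:4]=O.[C-:1]#[O+:3]`, a methyl group sits on N6, a trifluoromethyl group on C9 and an acetoxymethyl group on C8. As drawn, from left to right, this step is a loss of carbon monoxide from a pyrrole-2,3-dione to an imidoylketene. The reactant carries a five-membered ring of one nitrogen and four carbons: N6, C1, C4, C8 and C9. C1 is an amide carbonyl carbon, bound to O3 and N6; C4, its neighbour in the ring, is a ketone carbonyl carbon bound to C8. C8 and C9 share the one carbon-carbon double bond of the ring, and C9 is bound to N6. Two bonds break, N6-C1 and C1-C4, and the ring opens at both sides of C1. That carbon departs with O3 as carbon monoxide, `[C-:1]#[O+:3]`, drawn with a triple bond between C1 and O3. In the open-chain product `C/[N:6]=[C:9](/[C:8](=[C:4]=O)COC(C)=O)C(F)(F)F`, C4-C8 rises to a double bond and N6-C9 rises to a double bond, while C8-C9 drops to a single bond. C4 is now the central carbon of a ketene, bound to its oxygen and to C8, and C8 is the ketene's other carbon, bearing the acetoxymethyl group and C9. C9 and N6 now make up an imine, with the trifluoromethyl group on the carbon and the methyl group on the nitrogen. The geometries come from B3LYP-D3(BJ)/def2-SVP; the barriers, electronic energies in the gas phase, count from the reactant at its lowest located minimum. This step's barrier reads 48.6 kcal/mol at B3LYP-D3(BJ)/def2-SVP and 46.2 kcal/mol at ωB97M-V/def2-TZVP, a move by -2.4 kcal/mol. Eight of ten of the 218 steps of its class computed alike show a move between -3.5 kcal/mol and -1.5 kcal/mol, with a median of -2.7 kcal/mol: this step lies inside that span. To estimate the barrier at ωB97M-V/def2-TZVP of a next step computed alike, take its barrier at B3LYP-D3(BJ)/def2-SVP, add the median of the class and keep 1.2 kcal/mol as allowance; eight of ten or more of the counted steps lay inside. With nothing added this step's barriers at B3LYP-D3(BJ)/def2-SVP and at ωB97M-V/def2-TZVP lie 2.4 kcal/mol apart; adding the median gives 45.9 kcal/mol and leaves 0.3 kcal/mol: within the allowance. The 218 steps counted include this step.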